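In the reaction as drawn, `COC(OC)[C:7]([N-:1][N+:5]#[C:2]C)=[O:4]>>COC(OC)[c:7]1[n:1][n:5][c:2](C)[o:4]1`, a methyl group sits on C2 and a dimethoxymethyl group sits on C7. The step drawn here, read from left to right, is a ring closure of an N-acyl nitrile imine to a 1,3,4-oxadiazole. The reactant is an open chain and holds no ring. Its two formal charges stand on adjacent atoms, the negative one on N1 and the positive one on N5, and the molecule as a whole is neutral. N5 is triply bonded to C2, the carbon that carries the methyl group. At the other end of the chain, C7 is a carbonyl carbon, with O4 doubly bonded to it and N1 singly bonded to it. The product is a neutral molecule with one five-membered ring, and no atom in it carries a formal charge. Reading round that ring from C7, the atoms are C7, N1, N5, C2 and O4. The new bond is C2-O4, which closes the ring and joins the carbon of the former triple bond to the former carbonyl oxygen. The drawing shows no pair of atoms that loses its connection altogether. What is gone is bond multiplicity: in a Kekulé drawing of the ring, C7-O4 drops to a single bond and C2-N5 drops to a double bond, while N1-C7 rises to a double bond. The geometries, the harmonic frequencies and the energies all come from one level, B3LYP-D3(BJ)/def2-SVP in the gas phase; in this class one molecule becomes another; both reaction energies are taken between the reactant and the product, each at its lowest located minimum, the reactant side's energy being taken off the product side's. This step has an electronic reaction energy of -31.8 kcal/mol; with zero-point energy it stands at -29.9 kcal/mol: a correction of +1.9 kcal/mol. Every vibration keeps some energy even at absolute zero, its zero-point energy; as many molecules leave as entered, and what changes is how stiff the vibrations are. Leaving the class aside and counting all 14,077 computed steps in which one molecule becomes another, none larger than 26 non-hydrogen atoms, around a median of 0.0 kcal/mol, four in five of the corrections lie from -0.9 kcal/mol to +1.8 kcal/mol; without a class to go by, the estimate is the electronic reaction energy itself, give or take 1.8 kcal/mol. For the 134 steps counted in this class alone the correction has a median of +1.6 kcal/mol and spans +1.5 kcal/mol to +1.9 kcal/mol in four cases of five; this step lies at the upper end of that range. On a further step of the class the estimate of the reaction energy with zero-point energy is its electronic reaction energy plus 1.6 kcal/mol, give or take 0.3 kcal/mol (how far that range reaches from its median); a margin here is on the correction alone, not on the reaction energy's own accuracy. Worked on this step, the rule by the count of molecules keeps -31.8 kcal/mol; computed: -29.9 kcal/mol; 1.9 kcal/mol apart, outside the count's margin of 1.8 kcal/mol. With the class known, -31.8 kcal/mol plus 1.6 kcal/mol comes to -30.2 kcal/mol, which leaves 0.3 kcal/mol to the computed -29.9 kcal/mol, inside the class's margin of 0.3 kcal/mol; here the class's rule comes nearer. On the same geometries the more reliable ωB97M-V/def2-TZVP gives this step an electronic reaction energy of -40.6 kcal/mol.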